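Student: One saddle point, and I keep seeing several barriers quoted for it. What is "the barrier" of this step?

Tutor: Start from the bonds. In `N#C[c:6]1[cH:2][cH:3]o[cH:7]1.C[C:4](c1ncco1)=[S:8]>>C[C@@:4]1(c2ncco2)[C@H:3]2O[C@H:7]([C:6](C#N)=[CH:2]2)[S:8]1`, C3-C4 and C7-S8 form. Inside the ring that carries the cyano group, C3-C2 drops to a single bond, C6-C7 drops to a single bond, and C2-C6 rises to a double bond. In the other partner, C4-S8 drops to a single bond. The ring oxygen stays bonded to C3 and C7, and C4 keeps its methyl group and its oxazole ring. The new six-membered ring runs through C3, C2, C6, C7, S8 and C4.

As drawn, from left to right, this step is a hetero-Diels-Alder reaction of a diene with a thiocarbonyl compound.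

At the transition state, an endo one, the reacting atoms form a ring of six atoms. How high does that saddle point stand? And how far does its number move as we change the kind of energy we quote? To answer, we need a convention. Let me fix the setting, unless another is named: electronic energy, ωB97M-V/def2-TZVP//B3LYP-D3(BJ)/def2-SVP, the gas phase, with a barrier measured from the separated molecules. The calculation finds an 11.9 kcal/mol barrier above the separated molecules, in electronic energy at ωB97M-V/def2-TZVP//B3LYP-D3(BJ)/def2-SVP in the gas phase.

Now bring in the vibrations, one term at a time. With the zero-point term included, the step has a 13.0 kcal/mol barrier above the separated molecules, in electronic energy with zero-point energy at ωB97M-V/def2-TZVP//B3LYP-D3(BJ)/def2-SVP in the gas phase. Next comes enthalpy, and here the saddle point shows a 12.4 kcal/mol barrier above the separated molecules, in enthalpy at ωB97M-V/def2-TZVP//B3LYP-D3(BJ)/def2-SVP in the gas phase. Free energy is the next kind, with every vibration treated as harmonic, and the same saddle point carries a 26.7 kcal/mol barrier above the separated molecules, in free energy (harmonic, 1 atm) at ωB97M-V/def2-TZVP//B3LYP-D3(BJ)/def2-SVP in the gas phase.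

Student: And what about the soft vibrations?

Tutor: The treatment of low modes after Grimme places each vibration's entropy between that of a harmonic oscillator and that of a free rotor, closer to the rotor the softer the vibration, while zero-point energy and enthalpy stay harmonic. With that treatment, the step has a 27.4 kcal/mol barrier above the separated molecules, in free energy (low modes after Grimme, 1 atm) at ωB97M-V/def2-TZVP//B3LYP-D3(BJ)/def2-SVP in the gas phase.

One choice remains, the standard state, and it applies to both treatments of the vibrations. With harmonic vibrations, we have a 24.8 kcal/mol barrier above the separated molecules, in free energy (harmonic, 1 M) at ωB97M-V/def2-TZVP//B3LYP-D3(BJ)/def2-SVP in the gas phase. With the low modes after Grimme, we have a 25.5 kcal/mol barrier above the separated molecules, in free energy (low modes after Grimme, 1 M) at ωB97M-V/def2-TZVP//B3LYP-D3(BJ)/def2-SVP in the gas phase. Each of these numbers belongs to this one saddle point, and each describes it in its own kind of energy.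

Where does the step lead? The calculation gives a reaction energy of 3.9 kcal/mol between the minima at the two ends of the path, in electronic energy at B3LYP-D3(BJ)/def2-SVP in the gas phase. It also gives a reaction energy of -3.3 kcal/mol between the minima at the two ends of the path, in electronic energy at ωB97M-V/def2-TZVP//B3LYP-D3(BJ)/def2-SVP in the gas phase.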